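`O=[N+]([O-])/[CH:2]=[CH:7]/[CH:5]=[CH2:6].Brc1ccc(C[CH:4]=[O:9])cc1`

One position varies here: the group on the methylene carbon next to the aldehyde carbon C4. Tried there are 4-bromophenyl, pentafluorophenyl, 3,5-difluorophenyl, 4-fluorophenyl, 3-pyridyl and fluoro. The other partner stays put in all six: the diene `[CH2:6]=[CH:5]/[CH:7]=[CH:2]/[N+](=O)[O-]`, with the nitro group on C2 and a terminal methylene at C6.

Take the 4-bromophenyl member as the drawn example: `O=[N+]([O-])/[CH:2]=[CH:7]/[CH:5]=[CH2:6].Brc1ccc(C[CH:4]=[O:9])cc1>>O=[N+]([O-])[C@H:2]1[CH:7]=[CH:5][CH2:6][C@@H:4](Cc2ccc(Br)cc2)[O:9]1`. Two bonds form, C6-C4 and C2-O9. A ring closes through C2, C7, C5, C6, C4 and O9, six atoms, with oxygen as one ring member. In the drawing, C5-C7 rises to a double bond, while C6-C5, C7-C2 and C4-O9 each drop to a single bond. The labels carry over unchanged from member to member, and every member has a ring of six reacting atoms at the transition state.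

What differs, then, sits outside the new ring. The varied group hangs off C4 through the methylene carbon and touches none of the six reacting atoms. As drawn, the members sort into three groups. Four carry a halogenated phenyl ring: 4-bromophenyl and 4-fluorophenyl with one halogen opposite the attachment carbon, 3,5-difluorophenyl with two fluorines, and pentafluorophenyl with fluorine on all five free ring carbons. The 3-pyridyl member has a ring nitrogen, with one ring carbon between it and the attachment carbon. The fluoro member has no ring on that methylene at all, just the fluorine atom directly on it.

Two questions for later reading. How high are the barriers, and what else changes from member to member along with them?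

Energies from here on: the setting, unless another is named: electronic energy, ωB97M-V/def2-TZVP//B3LYP-D3(BJ)/def2-SVP, the gas phase, with a barrier measured from the separated molecules.

Going through the members in pairs, each barrier comes up once. For the bromo ring and the perfluorinated ring, the barrier in electronic energy above the separated molecules at ωB97M-V/def2-TZVP//B3LYP-D3(BJ)/def2-SVP in the gas phase for the 4-bromophenyl member, 25.1 kcal/mol, and that for the pentafluorophenyl member, 25.9 kcal/mol, are about the same. The next pair carries the two remaining fluorinated rings: the barrier in electronic energy above the separated molecules at ωB97M-V/def2-TZVP//B3LYP-D3(BJ)/def2-SVP in the gas phase for the 3,5-difluorophenyl member, 25.4 kcal/mol, and that for the 4-fluorophenyl member, 25.6 kcal/mol, are about the same. The nitrogen ring and the ring-free member make up the third pair: the barrier in electronic energy above the separated molecules at ωB97M-V/def2-TZVP//B3LYP-D3(BJ)/def2-SVP in the gas phase for the fluoro member, 24.9 kcal/mol, is lower than that for the 3-pyridyl member, 26.3 kcal/mol. Across all six, the calculation spans a range of 1.4 kcal/mol between the lowest and the highest value of the barrier in electronic energy above the separated molecules at ωB97M-V/def2-TZVP//B3LYP-D3(BJ)/def2-SVP in the gas phase in the series. Worth keeping beside it is the spread on the geometry-level energies, a range of 2.7 kcal/mol between the lowest and the highest value of the barrier in electronic energy above the separated molecules at B3LYP-D3(BJ)/def2-SVP in the gas phase in the series.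

One quantity at a time now, beginning with the reaction energy. In rising order of the reaction energy in electronic energy between the separate, relaxed molecules of the two sides at ωB97M-V/def2-TZVP//B3LYP-D3(BJ)/def2-SVP in the gas phase: the fluoro member, -31.7 kcal/mol; the 3,5-difluorophenyl member, -30.5 kcal/mol, and the 4-bromophenyl member, -30.3 kcal/mol, and the pentafluorophenyl member, -30.1 kcal/mol, and the 3-pyridyl member, -29.9 kcal/mol, and the 4-fluorophenyl member, -29.8 kcal/mol, about the same.

For what comes next, bond orders are Wiberg bond orders in the IAO basis, at B3LYP-D3(BJ)/def2-SVP. Where does the saddle point sit along the path? The transition state is central in all six members.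

Which of the two new bonds has come further there, C6-C4 or C2-O9? Take the 4-bromophenyl ring: C6-C4 stands at 52% of its change in bond order at the transition state of the 4-bromophenyl member, and C2-O9 stands at 32% of its change in bond order. The two other phenyl rings with hydrogens left on them go alongside: at the transition state of the 3,5-difluorophenyl member, C6-C4 is further along than C2-O9, and at the transition state of the 4-fluorophenyl member, C6-C4 is further along than C2-O9. The pentafluorophenyl ring has figures of its own: C6-C4 stands at 51% of its change in bond order at the transition state of the pentafluorophenyl member, and C2-O9 stands at 34% of its change in bond order. Then the ring with nitrogen: C6-C4 stands at 49% of its change in bond order at the transition state of the 3-pyridyl member, and C2-O9 stands at 36% of its change in bond order. And the member with fluorine on the methylene: C6-C4 stands at 49% of its change in bond order at the transition state of the fluoro member, and C2-O9 stands at 34% of its change in bond order.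

How evenly do the two new bonds change, one number per member? For the three rings with matching progress figures, the calculation has a synchronicity of 0.77 at the transition state of the 4-bromophenyl member, a synchronicity of 0.77 at the transition state of the 3,5-difluorophenyl member and a synchronicity of 0.77 at the transition state of the 4-fluorophenyl member. Beside those stand a synchronicity of 0.80 at the transition state of the pentafluorophenyl member, a synchronicity of 0.82 at the transition state of the fluoro member and a synchronicity of 0.84 at the transition state of the 3-pyridyl member.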